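The first thing the forecaster thought of was the six-membered ring with the two nitrogens in it: `C[C:9]1=[C:7](c2ncco2)[CH2:3][N:4]=[N:6][CH2:5]1>>C[C:9]([C:7](c1ncco1)=[CH2:3])=[CH2:5].[N:4]#[N:6]`. Let us read the board. N4 and N6 are doubly bonded to each other, C3 hangs on N4 and C5 on N6, and C7 and C9 share the ring's carbon-carbon double bond. C3 is bonded to C7 and C5 to C9. C7 carries the oxazole ring and C9 a methyl group. Going across the arrow, C3-N4 and C5-N6 break and the two nitrogens leave as dinitrogen, while C3-C7 and C9-C5 rise to double bonds and C7-C9 drops to a single bond. The step drawn here, read from left to right, is a retro-Diels-Alder loss of dinitrogen from a 3,6-dihydropyridazine to a diene.

Now we follow the forecaster's thinking. The forecaster reasoned that the step should be strongly exothermic because the nitrogen-nitrogen double bond would become a triple bond and the diene would gain full conjugation. The forecaster inferred an early transition state from that driving force. The substituents were expected to act in a secondary way. The forecaster mistakenly thought that the oxazole ring on C7 should delocalize developing allylic character at C3, which it cannot do from the middle carbon of that allyl unit, and expected the methyl group on C9 to give C5 only weak help. The forecaster concluded that C3-N4 would be somewhat longer than C5-N6 at the transition state. Both bonds were expected to stay short of the distances of late bond breaking. For the barrier, the forecaster reasoned that a ring of this type should lose dinitrogen readily under mild heating. It also argued that two sigma bonds loosening together should keep the barrier from being trivial. The conjugating oxazole ring was expected to trim the barrier a little.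

Now to the calculation. It locates a structure with a single imaginary frequency of 522i cm-1. Within that mode, C3-N4 makes up 45% of the stretching of the two breaking bonds in the imaginary mode, and C5-N6 makes up 55% of the stretching of the two breaking bonds in the imaginary mode. The path runs in one stage.

How far have the two bonds stretched? We begin on the oxazole side of the ring, which has a C3-N4 distance of 1.50 Å at the reactant end of the path, and the stretch carries it to a C3-N4 distance of 1.76 Å at the transition state. The forecast of 2.25 Å for C3-N4 is 0.49 Å longer than the calculated value. On the methyl side the ring has a C5-N6 distance of 1.50 Å at the reactant end of the path, and the stretch carries it to a C5-N6 distance of 1.93 Å at the transition state. The forecast of 2.15 Å for C5-N6 is 0.22 Å longer than the calculated value. The forecast that C3-N4 would be longer than C5-N6 at the transition state does not hold: C5-N6 is the longer bond.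

Next we ask how far each bond has changed, and a definition comes in: the bond orders are of Wiberg's kind, in the IAO basis and the charges are IAO charges, at B3LYP-D3(BJ)/def2-SVP. For the two bonds to nitrogen we find C3-N4 with a bond order of 0.63 at the transition state and C5-N6 with a bond order of 0.52. The carbon chain has C3-C7 with a bond order of 1.23, C9-C5 with a bond order of 1.33 and C7-C9 with a bond order of 1.42. The two nitrogens have N6-N4 with a bond order of 2.36. Counting progress, C3-N4 has made 35% of its change in bond order, and C5-N6 has made 46% of its change in bond order. The two breaking bonds have made 40% of their change in bond order on average. The blind forecast that the transition state would be early does not hold: the transition state is central.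

What do the charges do on the four ring atoms that part company? We set C3 with a charge of -0.19 e at the reactant end of the path beside C3 with a charge of -0.20 e at the transition state. Its methylene counterpart gives C5 with a charge of -0.19 e at the reactant end of the path beside C5 with a charge of -0.23 e at the transition state. Among the nitrogens we have N4 with a charge of -0.09 e at the reactant end of the path beside N4 with a charge of -0.05 e at the transition state. Its neighbour gives N6 with a charge of -0.10 e at the reactant end of the path beside N6 with a charge of -0.06 e at the transition state.

That leaves the energies, so we fix our convention on the board: unless something else is named, an energy here is an electronic energy at ωB97M-V/def2-TZVP on geometries from B3LYP-D3(BJ)/def2-SVP in the gas phase, and a barrier is counted from the minimum at the reactant end of the path. The loss of dinitrogen comes with a reaction energy of -34.6 kcal/mol in electronic energy between the minima at the two ends of the path at ωB97M-V/def2-TZVP//B3LYP-D3(BJ)/def2-SVP in the gas phase. The continuum models come next, one solvent at a time. Going from the gas phase to a conductor-like polarizable continuum model of toluene at B3LYP-D3(BJ)/def2-SVP, in electronic energy, raises the barrier, counted from the reactant at its lowest located minimum, by 1.2 kcal/mol. Going from the gas phase to a conductor-like polarizable continuum model of acetonitrile at B3LYP-D3(BJ)/def2-SVP, in electronic energy, raises the barrier, counted from the reactant at its lowest located minimum, by 2.2 kcal/mol. How high is the climb in the gas phase across the functionals? The barrier in electronic energy above the minimum at the reactant end of the path in the gas phase, always with the saddle point and the minima on both sides as optimised at B3LYP-D3(BJ)/def2-SVP, comes to 11.8 kcal/mol at B3LYP-D3(BJ)/def2-SVP, 9.9 kcal/mol at B3LYP-D3(BJ)/def2-TZVP, 13.3 kcal/mol at M06-2X/6-311+G(d,p), 15.7 kcal/mol at ωB97X-D/def2-TZVP and 14.7 kcal/mol at ωB97M-V/def2-TZVP. The blind forecast of 27.0 kcal/mol for the barrier in electronic energy above the minimum at the reactant end of the path at ωB97M-V/def2-TZVP//B3LYP-D3(BJ)/def2-SVP in the gas phase lies 12.3 kcal/mol over the calculated value.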